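`COC/[CH:4]=[CH:7]/[CH:3]=[CH2:2].N#C[C:9]#[CH:6]>>COC[C@@H:4]1[CH:7]=[CH:3][CH2:2][C:9](C#N)=[CH:6]1`

`CC/[CH:4]=[CH:7]/[CH:3]=[CH2:2].N#C[C:9]#[CH:6]>>CC[C@H:4]1[CH:7]=[CH:3][CH2:2][C:9](C#N)=[CH:6]1`

As drawn, from left to right, either reaction is a Diels-Alder reaction with an alkyne as the dienophile.

One group separates these two drawings: C4 of the diene carries a methoxymethyl group in the methoxymethyl member and an ethyl group in the ethyl member. Read along the chain, the methoxymethyl group has an oxygen between its methylene and its methyl, and the ethyl group joins those two carbons directly. The rest of the drawing is shared. Each diene is an open chain with C2-C3 and C7-C4 drawn double, linked through C3-C7, and C2 is a bare methylene end. The partner in both is one small alkyne, with the triple bond C9-C6, a cyano group on C9 and a hydrogen on C6.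

Two bonds form: C2-C9 and C4-C6. No bond breaks. C2-C3 drops to a single bond, and so does C7-C4, while C3-C7 rises to a double bond. C9-C6 is drawn triple on the left and double on the right. The changed group stands directly on a reacting atom: C4 is one end of the diene and takes the new bond to C6.

Each product is a six-membered carbon ring, running C4, C7, C3, C2, C9, C6, with double bonds at C3-C7 and C9-C6. The cyano group stays on C9, and C2 is a ring methylene. C4 bears a hydrogen and the group that names the member.

At 1.0 kcal/mol or less a gap counts as too close to call; the numbers compared are barriers at B3LYP-D3(BJ)/def2-SVP in the gas phase; no structure is optimised anew for the other kind of energy: geometries and harmonic frequencies are those of B3LYP-D3(BJ)/def2-SVP; a barrier means, for both members, the height above the separated molecules; zero-point-corrected means that the zero-point energy of the harmonic vibrations is added to the electronic energy.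

The methoxymethyl member's barrier stands at 11.9 kcal/mol and the ethyl member's at 13.4 kcal/mol in electronic energy; between the two lies a gap of 1.5 kcal/mol, the methoxymethyl member being the lower.

In the zero-point-corrected energy the barrier is 13.2 kcal/mol for the methoxymethyl member and 14.5 kcal/mol for the ethyl member; the gap is 1.3 kcal/mol, and the lower barrier is the methoxymethyl member's.

Between electronic energy and the zero-point-corrected energy the two barriers move by +1.3 kcal/mol (the methoxymethyl member) and +1.1 kcal/mol (the ethyl member); the gap, the ethyl member's barrier less the methoxymethyl member's, goes from +1.5 kcal/mol to +1.3 kcal/mol: a move of 0.2 kcal/mol.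

Among 215 counted pairs that 239 reactions of the class form, a gap moves by 0.1 kcal/mol in the median where a barrier moves by 1.1 kcal/mol (sizes alone), and by 0.2 kcal/mol or less in eight pairs of ten; of the 138 pairs whose gap is called in electronic energy, the order in the zero-point-corrected energy is the same in 134, the reverse in none and too close to call in 4; this pair is one of those counted.

Turning to a further pair of the class, carry the gap over from electronic energy to the zero-point-corrected energy unchanged and allow 0.2 kcal/mol, which covers eight cases of ten; against a gap's 0.1 kcal/mol, a barrier's own median move is 1.1 kcal/mol: twice as much or more; what is counted is what the change of the kind of energy does to a pair's gap, not the error of the harmonic treatment.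

Worked on this pair: a move of 0.2 kcal/mol, within the allowance of 0.2 kcal/mol; the methoxymethyl member has the lower barrier in electronic energy and in the zero-point-corrected energy alike: the order holds.

How often such an estimate holds was counted on some computed cases of the class; for further cases it may hold less often.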